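Bonds to make and break in `CC(C)[C:9](=[CH2:5])[N-:7][N+:6]#[C:2]c1ccccc1>>CC(C)[C:9]1=[N:7][N:6]=[C:2](c2ccccc2)[CH2:5]1`: C2-C5 forms, and no bond breaks outright. The rest is redrawing. C9-C5 drops to a single bond, N7-C9 rises to a double bond, and C2-N6 goes from triple to double as drawn. N7-N6 is drawn single on both sides.

Reading the reactant atom by atom: the open chain runs C5, C9, N7, N6, C2. C5 is the methylene end of the vinyl unit, C9 carries the isopropyl group, and C2 carries the phenyl ring. N7 has the formal minus charge and N6 the formal plus. The two ends of that chain are C5 and C2, so joining them closes a five-membered ring made of C2, N6, N7, C9 and C5. In the product ring, C5 is the one carbon with two hydrogens, sitting between C2 and C9, and N6 and N7 are neighbours. Each nitrogen has one double bond there: N7 to C9 and N6 to C2. The drawn product has no formal charges, and the phenyl and isopropyl groups stay on C2 and C9.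

As drawn, from left to right, this step is a 1,5-electrocyclisation of an N-vinyl nitrile imine.

What I want from the path: the place of the transition state, its height, and what C2-C5 does between the two ends. For when I reread this, the bond orders are of Wiberg's kind, in the IAO basis. Also, barriers are counted from the minimum at the reactant end of the path; unless something else is named they are given in electronic energy, in the gas phase, at B3LYP-D3(BJ)/def2-SVP. The path runs in one stage.

How far apart do C2 and C5 stand on the climb? At 25% of the stretch of the path in which the bonds change the electronic energy at B3LYP-D3(BJ)/def2-SVP in the gas phase is 16.9 kcal/mol above the minimum at the reactant end of the path, with C2-C5 at 2.46 Å (bond order 0.25).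

Where does the transition state lie? The transition state comes at 32% of the stretch of the path in which the bonds change.

And how high is it? The climb comes out as a barrier of 17.2 kcal/mol in electronic energy above the minimum at the reactant end of the path at B3LYP-D3(BJ)/def2-SVP in the gas phase. The second level gives a barrier of 13.5 kcal/mol in electronic energy above the minimum at the reactant end of the path at ωB97M-V/def2-TZVP//B3LYP-D3(BJ)/def2-SVP in the gas phase.

How far has the bond change come at that saddle point? Judged by how far the bond change has come at the transition state, 27% (under 40% early, over 60% late), the transition state is early; the per cent of the stretch says where it lies on the way, which is another measure.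

At which place in the stretch does C2-C5 reach the middle of its change? C2-C5 reaches half of its change at 49% of the stretch of the path in which the bonds change.

On the descent, stay with C2 and C5. At 95% of the stretch of the path in which the bonds change the electronic energy at B3LYP-D3(BJ)/def2-SVP in the gas phase is 20.0 kcal/mol below the minimum at the reactant end of the path, with C2-C5 at 1.69 Å (bond order 0.94). At 95% of that stretch the path is not yet at its end: the energy there lies 19.9 kcal/mol above the minimum at the product end of the path. The step as a whole has a reaction energy of -39.9 kcal/mol in electronic energy between the minima at the two ends of the path at B3LYP-D3(BJ)/def2-SVP in the gas phase. On the same geometries the more reliable ωB97M-V/def2-TZVP gives this step a reaction energy of -51.3 kcal/mol.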